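In `CC[C:9](=O)[O:2]/[C:4](C)=[N:7]/C1OCCO1`, C9 is the carbonyl carbon of a propanoyl group, and a single bond joins it to O2. O2 is in turn singly bonded to C4, which also bears a methyl group and a double bond to N7. N7 has one further substituent, a saturated five-membered ring of three carbon and two oxygen atoms, attached through the ring carbon that lies between the two oxygens. The step leads to `CC[C:9](=O)[N:7](C1OCCO1)[C:4](C)=[O:2]`. As drawn, from left to right, this step is a Mumm rearrangement. O2 and N7 are both neighbours of C4, and C9 exchanges the one for the other as its bonding partner. N7-C9 forms and O2-C9 breaks. Around C4, C4-O2 rises to a double bond and C4-N7 drops to a single bond. N7 now bears three carbon substituents, C9, C4 and the ring carbon, with no double bond of its own, while C4 and C9 are both carbonyl carbons on N7, with O2 as the terminal oxygen of C4. The two barriers told here count from the reactant at its lowest located minimum; in this class one molecule passes through the saddle point; all at B3LYP-D3(BJ)/def2-SVP in the gas phase, the geometries and harmonic frequencies too. No vibration is ever at rest; what all of them keep at absolute zero is the zero-point energy, and its change enters the barrier. On this step a correction of -0.4 kcal/mol links the electronic barrier, 14.8 kcal/mol, to the barrier with zero-point energy, 14.4 kcal/mol. Over 155 counted steps of the class: a median correction of -0.8 kcal/mol, -1.1 kcal/mol to -0.6 kcal/mol for four in five; this step's correction lies over that range. The rule to carry over: electronic barrier less 0.8 kcal/mol gives the barrier with zero-point energy, within 0.3 kcal/mol for at least four in five counted steps. On this step the rule predicts 14.0 kcal/mol, the calculation finds 14.4 kcal/mol, 0.4 kcal/mol away, outside the margin.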